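`N[C:2](O)=[O:4].[H]/[N:5]=[C:3](/C)N`

The two reactions share one partner, the amidine `[H]/[N:5]=[C:3](/C)N`, whose imine nitrogen N5 is doubly bonded to C3; C3 also bears a methyl group and an amino group. The other partner is an acid whose carbonyl carbon C2 carries a hydroxyl group and the doubly bonded oxygen O4. What varies is the remaining group on C2: an amino group in `N[C:2](=[O:4])O`, a hydrogen in `[O:4]=[CH:2]O`. The change therefore sits directly on an atom that takes up a new bond. As drawn, N5-C2 forms and C3-O4 forms, while C2-O4 drops to a single bond and C3-N5 drops to a single bond. The product is a ring of four atoms, as the amino case displays: `N[C:2](O)=[O:4].[H]/[N:5]=[C:3](/C)N>>C[C:3]1(N)[O:4][C:2](N)(O)[NH:5]1`.

From the structures alone, the forecaster reasoned that the attack of N5 on C2 would be the demanding event of the ring closure. It reasoned that the barrier should depend on how readily C2 accepts a nucleophile. The hydrogen on C2 was thought to leave the carbonyl carbon open and strongly electrophilic. The amino group, the forecaster argued, would feed its lone pair into the carbonyl, and that donation should diminish the positive character of C2 and make the carbonyl pi system costlier to give up. The forecaster thought that a more nucleophilic O4 in the amino member could compensate only slightly. The forecaster expected the hydrogen member to have the lower barrier.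

For the energies, what follows is electronic energy at ωB97M-V/def2-TZVP on geometries from B3LYP-D3(BJ)/def2-SVP in the gas phase wherever nothing else is named, with each barrier counted from the complex of the two partners. On the order of the two members, the blind forecast that the hydrogen member would have the lower barrier holds: the barrier in electronic energy above the complex of the two partners at ωB97M-V/def2-TZVP//B3LYP-D3(BJ)/def2-SVP in the gas phase for the amino member, 49.3 kcal/mol, is higher than that for the hydrogen member, 38.3 kcal/mol. Set one against the other, the barrier in electronic energy above the complex of the two partners at ωB97M-V/def2-TZVP//B3LYP-D3(BJ)/def2-SVP in the gas phase of the amino member lies 11.0 kcal/mol above that of the hydrogen member. As to the size of that separation: the blind forecast of 5.0 kcal/mol for the gap by which the hydrogen member would lie below the other, both barriers taken in electronic energy above the complex of the two partners at ωB97M-V/def2-TZVP//B3LYP-D3(BJ)/def2-SVP in the gas phase, came out 6.0 kcal/mol too small.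

The transition states come next, each with its reacting atoms in a ring of four atoms. A convention is needed here: by bond order is meant the Wiberg bond order in the IAO basis, by charge the IAO charge, at B3LYP-D3(BJ)/def2-SVP. The varied group stands on C2, and the bond to ask about at the outset is N5-C2. In the optimised saddle point, at the transition state of the amino member, C3-O4 is less advanced than N5-C2. Likewise, N5-C2 is further along than C3-O4 at the transition state of the hydrogen member. Regarding the place of the saddle point along the path, the transition state is central in both members. Across the pair, the two members are about the same in the share of its change in bond order that N5-C2 has made, the share of its change in bond order that C3-O4 has made, the charge on O4, the charge on C3 and the charge on N5, all at the transition state. The substituted atom itself stands apart: the charge on C2 at the transition state of the amino member, 0.58 e, is more positive than that at the transition state of the hydrogen member, 0.40 e. By this measure, the forecaster's expectation that the amino group would diminish the positive character of C2 does not hold at the transition state.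

Where each step ends is the remaining question, and the calculation finds that the reaction energy in electronic energy between the minima at the two ends of the path at ωB97M-V/def2-TZVP//B3LYP-D3(BJ)/def2-SVP in the gas phase for the hydrogen member, 16.5 kcal/mol, is lower than that for the amino member, 31.5 kcal/mol. At the level of the geometries themselves the amino case shows a 53.5 kcal/mol barrier in electronic energy above the complex of the two partners at B3LYP-D3(BJ)/def2-SVP in the gas phase for the amino member. The other case has a 39.7 kcal/mol barrier in electronic energy above the complex of the two partners at B3LYP-D3(BJ)/def2-SVP in the gas phase for the hydrogen member.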